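`Fc1ccc([C@H:6]2[CH:1]=[CH:5][S:9]2)cc1>>Fc1ccc(/[CH:6]=[CH:1]/[CH:5]=[S:9])cc1`

`Fc1cccc([C@@H:6]2[CH:1]=[CH:5][S:9]2)c1>>Fc1cccc(/[CH:6]=[CH:1]/[CH:5]=[S:9])c1`

Each of the two reactions drawn here, read from left to right, is a four-electron ring opening of a 2H-thiete.

Both reactions share the same core. Each reactant holds a four-membered ring of one sulfur atom and three carbon atoms. Within that ring S9 is bonded to C5 and to C6, C5 is joined to C1 by a double bond, and C1 is bonded to C6, the saturated ring carbon, which bears one hydrogen and a fluorinated phenyl group. In both the 4-fluorophenyl member and the 3-fluorophenyl member, S9-C6 breaks, and no bond forms between previously unbonded atoms. In the same step C1-C6 rises to a double bond, C5-C1 drops to a single bond and S9-C5 rises to a double bond. The one group that is changed is that phenyl group, which sits directly on C6, an atom of the bond that breaks. The change itself lies on the phenyl ring, away from the reacting atoms: the 4-fluorophenyl member has its fluorine para to the ring carbon attached to C6, and the 3-fluorophenyl member has it meta. Each product is an open-chain thioaldehyde: the aryl group stands on C6, C6 and C1 share a double bond drawn trans, and the chain ends in the double bond from C5 to S9.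

The geometries come from B3LYP-D3(BJ)/def2-SVP for both kinds of energy, the harmonic frequencies from the same level; either member's barrier starts from the reactant at its lowest located minimum; at 1.0 kcal/mol or less a gap counts as too close to call; the barriers are given at B3LYP-D3(BJ)/def2-SVP, in the gas phase, all of them; for the free energies every molecule counts as an ideal gas at 1 atm and 298.15 K.

In electronic energy one finds a barrier of 14.0 kcal/mol for the 4-fluorophenyl member and of 15.1 kcal/mol for the 3-fluorophenyl member: the 4-fluorophenyl member has the lower barrier, by 1.1 kcal/mol.

For the 4-fluorophenyl member the barrier in free energy is 13.5 kcal/mol, for the 3-fluorophenyl member it is 14.5 kcal/mol, a gap of 1.0 kcal/mol: too close to call.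

From electronic energy to free energy the 4-fluorophenyl member's barrier moves by -0.5 kcal/mol and the 3-fluorophenyl member's by -0.6 kcal/mol; with its sign, as the 3-fluorophenyl member's barrier less the 4-fluorophenyl member's, the gap reads +1.1 kcal/mol and then +1.0 kcal/mol: a move of 0.1 kcal/mol.

Over 114 counted pairs, made of 91 reactions of this class, a gap moves by 0.2 kcal/mol in the median where a barrier moves by 1.2 kcal/mol (sizes alone), and by 0.5 kcal/mol or less in eight pairs of ten; the order that is called in electronic energy, in 72 pairs, stands in free energy in 69, is turned round in none and is too close to call in 3; this pair is one of those counted.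

When a further pair of the class is taken up, the gap in electronic energy stands for the gap in free energy, give or take 0.5 kcal/mol in eight cases of ten; the barriers themselves move at least twice as far: 1.2 kcal/mol in the median against 0.2 kcal/mol; the 0.5 kcal/mol comes from the spread of the gaps' moves and says nothing of the error of the harmonic treatment.

For this pair the gap's move is 0.1 kcal/mol: within the 0.5 kcal/mol that covers eight cases of ten; the 4-fluorophenyl member has the lower barrier in electronic energy; in free energy the two are too close to call.

How often such an estimate holds was counted on some computed cases of the class; for further cases it may hold less often.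

The electronic barriers are better taken from ωB97M-V/def2-TZVP, which on the same geometries gives 21.6 kcal/mol for the 4-fluorophenyl member and 22.8 kcal/mol for the 3-fluorophenyl member.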